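`O=C(O)c1c[cH:1][c:7](-[c:5]2[n:4]n(C(=O)c3c(Cl)cccc3C(F)(F)F)c3cnc[cH:2][c:8]32)[c:6](F)c1` is case A. At one end of the drawing stands a carboxylic acid on a benzene ring; the ring carbon across from that acid is C7, with C1 and C6 on either side of it. C7 is bonded to C5 of a pyrazole ring fused to a pyridine ring, and the other pyrazole nitrogen carries a benzoyl group with a chlorine and a trifluoromethyl group flanking its carbonyl. Of the four atoms beside the axis of case A, C6 bears a fluorine, C1 bears a hydrogen, C8 belongs to a fused ring and N4 is bare. Behind the energies and structures stands OrbMol v2, which is a neural network potential.

`Cc1c(C)[cH:15][c:16]2c(nc[n:10][c:9]2-[c:14]2[c:11](F)ccc[cH:12]2)c1C#N` is case B. Its nitrile sits on a benzene ring next to a pair of methyl groups; that ring is fused to a pyrimidine ring through C16, and C9 of the pyrimidine ring, between C16 and N10, is bonded to C14 of a fluorophenyl ring. Next to the axis of case B, N10 is bare, C16 belongs to a fused ring, C12 bears a hydrogen and C11 bears a fluorine.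

`O=C1Nc2ccccc2/C1=C\c1c2cccc[n:20]2[c:21](-[c:23]2[c:18]([F:17])ccc[cH:22]2)[n:19]1` is case C. A lactam ring fused to a benzene ring is joined by a carbon-carbon double bond to a methine carbon, which sits on an imidazole ring fused to a pyridine ring through N20; C21 of the imidazole ring, between N19 and N20, is bonded to C23 of a fluorophenyl ring. Of the four atoms beside the axis of case C, C22 bears a hydrogen, C18 bears a fluorine, N19 is bare and N20 belongs to a fused ring.

In each the step is the passage of two joined aromatic rings through one plane. How do the barriers of the three molecules rank? The passage of each pair of rings is set out in turn. At the top of the barrier C8 of case A faces C1 and N4 faces C6; at the top of the barrier, where C8 of case A meets C1, H2···H1 is down to 1.90 Å. The twist about C5-C7 of case A is about 45° in the starting form, 0° at the top of the barrier and about 45° in the final form. Going through the plane brings C16 of case B past C12 and N10 past C11; at the top of the barrier, where C16 of case B meets C12, H15···H12 is down to 1.63 Å. At the top of the barrier the twist of one ring against the other of case B comes to 7°; it is about 60° in the starting form and about 65° in the final form. In the flat form of case C C18 lines up with N19, and C22 with N20; at the top of the barrier, where C18 of case C meets N19, F17···N19 is down to 2.62 Å. In the starting form the twist of one ring against the other of case C is about 50°, at the top of the barrier 0°, in the final form about 50°.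

Gas-phase electronic energy is meant, counted from the first minimum. The profile of case A gives a barrier of 2.3 kcal/mol for case A, and the profile of case C gives a climb of 7.3 kcal/mol to the saddle point for case C. The profile of case B gives a saddle point 13.2 kcal/mol above the start for case B. A single starting conformer stands behind each barrier. The end of case A lies at 0.0 kcal/mol against the start, which counts as level; end minus start of case B is 0.0 kcal/mol, too little to call one the lower. The end of case C lies at 0.0 kcal/mol against the start, which counts as level. From the lowest barrier to the highest the order is case A, case C, case B. The benzoyl group of case A, the nitrile and methyl groups of case B and the lactam unit of case C all lie away from the bond that turns. These molecules differ in more than the groups next to the axis. Each profile runs from the starting form through the top of the barrier to the final form. One way over the top was found in each molecule, and others may exist. All three profiles come from the same calculation. The potential was fitted to ωB97M-V in def2-TZVPD.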